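Student: How high is the barrier for this ring closure, and how does the number depend on the level at which I evaluate it?

Tutor: Let us begin with the two molecules as they are drawn. The diene is `Br[C:1]([CH:9]=[CH2:3])=[CH2:4]`. Its four-carbon chain runs C3, C9, C1, C4, with a methylene group at each end, C3 and C4. The bromine sits on C1, an inner carbon directly next to the C4 end, while C9 carries only a hydrogen. The partner is the aldehyde `CC(C)[CH:7]=[O:2]`. Its reacting atoms are the carbonyl carbon C7 and the oxygen O2, and C7 carries an isopropyl group and a hydrogen.

Now look at the product, `CC(C)[C@H:7]1[CH2:3][CH:9]=[C:1](Br)[CH2:4][O:2]1`. Two new bonds are needed: C3-C7 forms and C4-O2 forms. Inside the diene, C3-C9 drops to a single bond and C1-C4 drops to a single bond, whereas C9-C1 rises to a double bond. The carbonyl bond C7-O2 drops to a single bond. The bromine therefore ends up on the double bond of the new heterocycle, and the isopropyl group on the carbon next to the ring oxygen. At the saddle point the reacting atoms form a ring of six atoms, and the arrangement found is the exo one.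

The saddle point and the minima on both sides were optimised at B3LYP-D3(BJ)/def2-SVP; every other level is a single point on those geometries. That leaves two questions. What does going from the geometry's own level to each other level do to the barrier? And how high is the barrier at each of them?

A word on convention before any energy: what follows is electronic energy at B3LYP-D3(BJ)/def2-SVP in the gas phase wherever nothing else is named, with each barrier counted from the separated molecules.

Take the shifts in turn, starting with the level that keeps the basis set. In electronic energy in the gas phase, the change from B3LYP-D3(BJ)/def2-SVP to B3LYP/def2-SVP//B3LYP-D3(BJ)/def2-SVP raises the barrier, counted from the separated molecules, by 7.5 kcal/mol. Next come the two levels with another basis set. In electronic energy in the gas phase, the change from B3LYP-D3(BJ)/def2-SVP to B3LYP-D3(BJ)/6-31G(d)//B3LYP-D3(BJ)/def2-SVP lowers the barrier, counted from the separated molecules, by 1.5 kcal/mol. In electronic energy in the gas phase, the change from B3LYP-D3(BJ)/def2-SVP to B3LYP-D3(BJ)/def2-TZVP//B3LYP-D3(BJ)/def2-SVP raises the barrier, counted from the separated molecules, by 3.4 kcal/mol. Then the remaining level. In electronic energy in the gas phase, the change from B3LYP-D3(BJ)/def2-SVP to M06-2X/def2-TZVP//B3LYP-D3(BJ)/def2-SVP raises the barrier, counted from the separated molecules, by 5.2 kcal/mol.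

Now the heights themselves, in the same order of levels. The reference is a 23.5 kcal/mol barrier in electronic energy above the separated molecules at B3LYP-D3(BJ)/def2-SVP in the gas phase. Beside it the calculation places a 31.0 kcal/mol barrier in electronic energy above the separated molecules at B3LYP/def2-SVP//B3LYP-D3(BJ)/def2-SVP in the gas phase. The next single point yields a 22.0 kcal/mol barrier in electronic energy above the separated molecules at B3LYP-D3(BJ)/6-31G(d)//B3LYP-D3(BJ)/def2-SVP in the gas phase. After that stands a 26.9 kcal/mol barrier in electronic energy above the separated molecules at B3LYP-D3(BJ)/def2-TZVP//B3LYP-D3(BJ)/def2-SVP in the gas phase. The list of heights closes with a 28.7 kcal/mol barrier in electronic energy above the separated molecules at M06-2X/def2-TZVP//B3LYP-D3(BJ)/def2-SVP in the gas phase.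

You may also ask what the ring closure gives back. The geometry's own level has a reaction energy of -27.4 kcal/mol in electronic energy between the separate, relaxed molecules of the two sides at B3LYP-D3(BJ)/def2-SVP in the gas phase. For the second level the result is a reaction energy of -21.3 kcal/mol in electronic energy between the separate, relaxed molecules of the two sides at B3LYP/def2-SVP//B3LYP-D3(BJ)/def2-SVP in the gas phase. The third comes out with a reaction energy of -27.9 kcal/mol in electronic energy between the separate, relaxed molecules of the two sides at B3LYP-D3(BJ)/6-31G(d)//B3LYP-D3(BJ)/def2-SVP in the gas phase. The fourth has a reaction energy of -20.7 kcal/mol in electronic energy between the separate, relaxed molecules of the two sides at B3LYP-D3(BJ)/def2-TZVP//B3LYP-D3(BJ)/def2-SVP in the gas phase. The fifth level returns a reaction energy of -28.6 kcal/mol in electronic energy between the separate, relaxed molecules of the two sides at M06-2X/def2-TZVP//B3LYP-D3(BJ)/def2-SVP in the gas phase.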